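For your question on this step, start with the bonds that change. `CC(=O)NC[C@H]1CN(c2ccc(C[C:5](C)=[O:3])cc2)C(=O)O1.[FeH2:7]<-1<-2(<-[C-]#[O+])<-[P:8](C(C)C)(C(C)C)CC[NH:1]2CC[P:9]1(C(C)C)C(C)C>>CC(=O)NC[C@H]1CN(c2ccc(C[C@@H:5](C)[O-:3])cc2)C(=O)O1.[FeH+:7]<-1<-2(<-[NH:1](CC[P:9]1(C(C)C)C(C)C)CC[P:8]2(C(C)C)C(C)C)<-[C-]#[O+]`. As drawn, C5-H7a forms while Fe7-H7a breaks. What happens here is the shift of a hydride from a pincer complex of iron to a carbonyl group, as far as the ion pair. Now look at the metal: before the step, Fe7 holds the hydrides H7b and H7a. At the start Fe7 carries carbon monoxide and an amine pincer with two diisopropylphosphino arms. In the drawing an arrow marks a bond for which the ligand gives both electrons. N1 of that pincer carries H1, the proton to keep in view. C5 is the carbonyl carbon, bonded to O3, a methyl group and a methylene that leads to an aryl ring, and that ring also bears a cyclic carbamate with an acetamidomethyl group. After the step, O3 carries the negative charge and Fe7 the positive one. At the start the two molecules make up a single complex. Both geometries and energies were produced by OrbMol v2 (a neural network potential). The complex was taken as a singlet throughout.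

The forecaster was given the structures, the type of step, the method and a remark on the start, but no number. The forecaster judged that the other strongly donating ligand on Fe7 weakened the hold on H7a and made it very hydridic. It reasoned that the electron-rich phosphino arms pushed density onto the metal, with the carbon monoxide only partly offsetting them. It expected H1 to act as a built-in acid, strengthening its hydrogen bond to O3 as charge built on that oxygen and lowering the barrier considerably. It judged the ketone a plain aliphatic one, with the methylene leaving no conjugation to lose and little extra electrophilicity. It expected the methyl and benzyl groups to add modest crowding against the isopropyl groups. It reasoned that nothing in the gas phase screened the separating charges, and it expected a mildly uphill step, as the tight pair and the remaining hydride H7b stabilized the product. It expected a somewhat late saddle point, with H7a already well away from Fe7 and the forming bond still long.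

Now to the calculation. OrbMol v2 imitates ωB97M-V/def2-TZVPD; a small network taught at that level on similar steps corrected the electronic energies. The electronic energies contain no zero-point energy, and a hydrogen moves in this step. The measure is gas-phase electronic energy, from the first minimum. The step passes over an 8.7 kcal/mol barrier. The barrier counts from one conformer and arrangement of the partners, and a lower one is not ruled out. The end lies 3.5 kcal/mol above the start, and that leaves an activation barrier of 5.2 kcal/mol for the way back. Then come the verdicts on the energies. On the barrier the forecaster gave 12.0 kcal/mol, which is 3.3 kcal/mol too high. The guess of 6.0 kcal/mol for the end minus the start came out 2.5 kcal/mol too high.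

Now follow the moving hydride. C5-H7a stands at 1.64 Å at the saddle, and Fe7-H7a measures 1.67 Å at the saddle point. For C5-H7a in the transition structure the forecast was 1.60 Å, 0.04 Å too short. The guess for Fe7-H7a at the saddle point, 1.72 Å, proved 0.05 Å too long. The proton on nitrogen comes next. At the transition state O3···H1 reads 2.17 Å, and N1-H1 is 1.02 Å at the saddle point. The carbonyl group and the remaining ligands on iron complete the picture. O3-C5 stands at 1.25 Å at the transition state. Fe7-H7b is 1.54 Å at the saddle, and Fe7-N1 is 2.07 Å in the transition structure. Fe7-P8 is 2.18 Å at the transition state, and Fe7-P9 is 2.24 Å in the transition structure.

Last, the far side of the step. At the end H1 is still on N1 and holds O3, and the two ions lie together as a pair. At the end H7a still bridges to Fe7, though the drawing shows no bond. No bond lengths are given for the start and the end, as too few were checked. The remaining steps of the cycle were left out.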